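`C[C:7](=[O:3])[N:9](C)[SiH2:5]C(F)(F)F>>C/[C:7]([O:3][SiH2:5]C(F)(F)F)=[N:9]\C`
`C[C:7](=[O:3])[N:9](C)[SiH2:5]C(F)F>>C/[C:7]([O:3][SiH2:5]C(F)F)=[N:9]\C`

The two reactions drawn here belong to one class: read from left to right, each is a 1,3-shift of a silyl group from nitrogen to oxygen.

Same in both: an amide core. C7 carries a methyl group, is double-bonded to O3 and single-bonded to N9. N9 has a methyl group of its own and is bonded to the silicon atom, Si5, which also carries two hydrogens and one fluorinated carbon. The silyl group starts on nitrogen, and the carbonyl oxygen O3 has no bond to silicon yet.

Bond changes, same for both: Si5-O3 forms and Si5-N9 breaks. N9-C7 rises to a double bond, and C7-O3 drops to a single bond.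

The one group that changes: in the trifluoromethyl member, the carbon on Si5 has three fluorines; in the difluoromethyl member, that carbon has two fluorines and one hydrogen. In both, this group sits directly on Si5, the atom where a bond forms and a bond breaks, so the varied position is on a reacting atom itself.

Products: each is a silyl imidate, with Si5 on O3 and C7 double-bonded to N9. The methyl groups stay on C7 and N9, and the fluorinated group stays on Si5.

The barriers are given at B3LYP-D3(BJ)/def2-SVP, in the gas phase, all of them; no lower barrier is named where the two lie within 1.0 kcal/mol; both kinds of energy rest on the geometries computed at B3LYP-D3(BJ)/def2-SVP, and the harmonic frequencies are computed there too; the zero of both barriers is the reactant at its lowest located minimum; 298.15 K and 1 atm, ideal gas, are the conditions of the free energies.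

The barriers in electronic energy are 9.1 kcal/mol for the trifluoromethyl member and 13.3 kcal/mol for the difluoromethyl member: the trifluoromethyl member has the lower barrier, by 4.2 kcal/mol.

In free energy the calculation gives 9.7 kcal/mol for the trifluoromethyl member and 12.7 kcal/mol for the difluoromethyl member; between the two lies a gap of 3.0 kcal/mol, the trifluoromethyl member being the lower.

The barriers move by +0.6 kcal/mol for the trifluoromethyl member and by -0.6 kcal/mol for the difluoromethyl member between electronic energy and free energy: the gap (the difluoromethyl member's barrier less the trifluoromethyl member's) goes from +4.2 kcal/mol to +3.0 kcal/mol and so moves by 1.2 kcal/mol.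

For the 236 pairs counted in this class, which 163 reactions make up, a gap moves by 0.5 kcal/mol in the median where a barrier moves by 0.6 kcal/mol (sizes alone), and by 1.2 kcal/mol or less in eight pairs of ten; taken over the 158 pairs whose gap is called in electronic energy: the same order in free energy in 127, the other order in 2, too close to call in 29; this pair is among those counted.

As for a further pair of this class, the estimate of the gap in free energy is the gap in electronic energy, to within 1.2 kcal/mol in eight cases of ten; a single barrier moves further, though by less than twice as much: 0.6 kcal/mol in the median against 0.5 kcal/mol; how true the harmonic treatment is lies outside these numbers.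

This pair's gap moves by 1.2 kcal/mol, within the allowance of 1.2 kcal/mol; the trifluoromethyl member has the lower barrier in electronic energy and in free energy alike: the order holds.

How often such an estimate holds was counted on some computed cases of the class; for further cases it may hold less often.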